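`C[Si](C)(C)[C:7](=[CH2:9])[CH-:3][N+:8]#[C:1]C>>C[Si](C)(C)[C:7]1=[CH:3][N:8]=[C:1](C)[CH2:9]1`

`CC(C)(C)[C:7](=[CH2:9])[CH-:3][N+:8]#[C:1]C>>CC(C)(C)[C:7]1=[CH:3][N:8]=[C:1](C)[CH2:9]1`

One class holds both reactions shown: taken from left to right as drawn, either one is a 1,5-electrocyclisation of a C-vinyl nitrile ylide.

The one thing that differs between the two drawings is the group on C7: trimethylsilyl in the trimethylsilyl member, tert-butyl in the tert-butyl member. Silicon is the atom bonded to C7 in the trimethylsilyl member, a quaternary carbon in the tert-butyl member. Left-hand side, both members: an open chain. C9 is a methylene end, doubly bonded to C7; C7 is singly bonded to C3; C3 carries the formal negative charge and N8 the formal positive charge; N8 is triply bonded to C1, which bears a methyl group. Right-hand side, both members: a neutral five-membered ring made of C1, N8, C3, C7 and C9. The new bond is C1-C9, and it closes the ring. No bond breaks. C3-C7 rises to a double bond, C7-C9 drops to a single bond, and C1-N8 drops to a double bond. The formal charges on C3 and N8 are gone. On each side the changed group is bonded directly to C7, an atom whose bonds change, and C7 is bonded to C9, one end of C1-C9.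

A reaction energy is, for both members, the difference between the reactant and the product, each at its lowest located minimum, left-hand side subtracted from right-hand side; which member has the lower, that is the more negative, reaction energy is said only for differences above 1.0 kcal/mol; the four numbers rest on the structures optimised at B3LYP-D3(BJ)/def2-SVP; the reaction energies compared are electronic ones, for the gas phase. The trimethylsilyl member's reaction energy at B3LYP/def2-SVP amounts to -43.3 kcal/mol, the tert-butyl member's to -43.2 kcal/mol; the two differ by 0.1 kcal/mol: too close to call. At B3LYP-D3(BJ)/def2-SVP the reaction energy of the trimethylsilyl member is -42.3 kcal/mol and that of the tert-butyl member -43.9 kcal/mol: a difference of 1.6 kcal/mol, and the tert-butyl member lies lower. The difference, the tert-butyl member's reaction energy less the trimethylsilyl member's, is what a formal exchange would cost or give: the tert-butyl member's reaction forwards together with the trimethylsilyl member's backwards. The step from B3LYP/def2-SVP to B3LYP-D3(BJ)/def2-SVP changes the reaction energy of the trimethylsilyl member by +1.0 kcal/mol and that of the tert-butyl member by -0.7 kcal/mol; the difference was +0.1 kcal/mol and becomes -1.6 kcal/mol: a change of 1.7 kcal/mol. In this class, where 112 pairs of 98 reactions are counted, the median shift of a reaction energy is 0.9 kcal/mol in size, the median change of a difference 0.5 kcal/mol; eight in ten differences change by 1.0 kcal/mol or less; 85 pairs can be ranked at B3LYP/def2-SVP, and at B3LYP-D3(BJ)/def2-SVP the ranking is unchanged in 77, reversed in none and lost, as too close, in 8; this pair is one of the pairs counted for the class. On a further pair from this class, estimate the difference at B3LYP-D3(BJ)/def2-SVP by the one at B3LYP/def2-SVP; eight times out of ten the two lie within 1.0 kcal/mol; the lower member stays the lower in 77 of 85 pairs that can be ranked; single reaction energies are shifted more, but less than twice as much: 0.9 kcal/mol against 0.5 kcal/mol in the median; what is measured is the change of level, not the error of either level. This pair: a change of 1.7 kcal/mol in the difference, outside the 1.0 kcal/mol that covers eight pairs in ten; at B3LYP/def2-SVP no lower member can be named, while at B3LYP-D3(BJ)/def2-SVP the tert-butyl member lies lower.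

How often such an estimate holds was counted on some computed cases of the class; for further cases it may hold less often.

With the geometries unchanged, a better level, ωB97M-V/def2-TZVP, gives reaction energies of -52.1 kcal/mol for the trimethylsilyl member and -52.4 kcal/mol for the tert-butyl member. By those values the two reaction energies are too close to rank.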